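`C[C:3]1=[CH:10][CH:9]=[C:6](c2cc(F)cc(F)c2)[CH2:1][S:8](=O)(=O)[CH2:4]1>>C[C:3](/[CH:10]=[CH:9]\[C:6](c1cc(F)cc(F)c1)=[CH2:1])=[CH2:4].O=[S:8]=O`

`C[C:3]1=[CH:10][CH:9]=[C:6](C(=O)C(F)(F)F)[CH2:1][S:8](=O)(=O)[CH2:4]1>>C[C:3](/[CH:10]=[CH:9]\[C:6](C(=O)C(F)(F)F)=[CH2:1])=[CH2:4].O=[S:8]=O`

Read from left to right, both reactions drawn here are of one class: each is a cheletropic loss of sulfur dioxide from a 2,7-dihydrothiepine 1,1-dioxide to a hexa-1,3,5-triene whose middle double bond is cis along the chain.

The single change between the two structures is the group on C6: the 3,5-difluorophenyl member carries a 3,5-difluorophenyl ring there, and the trifluoroacetyl member carries a trifluoroacetyl group, attached through its carbonyl carbon. All other atoms are common to both members. Each reactant contains a seven-membered ring of six carbon atoms and one sulfur atom. S8 bears two oxygen atoms and is bonded to the methylene carbons C1 and C4. From C1 the ring runs to C6, which is double-bonded to C9; C9 is singly bonded to C10, which is double-bonded to C3. C3 bears a methyl group and closes the ring through C4. In both reactions, C1-S8 breaks and C4-S8 breaks, and no new connection between atoms forms. In the same step, C1-C6 rises to a double bond, C9-C10 rises to a double bond and C3-C4 rises to a double bond, while C6-C9 drops to a single bond and C10-C3 drops to a single bond. The changed group thus stands on an atom that keeps all its neighbours, directly next to C1, which loses its bond to S8. The products of each reaction are sulfur dioxide, holding S8 and its two oxygen atoms, and an open chain running C1, C6, C9, C10, C3, C4, with the methyl group on C3 and the changed group on C6.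

Electronic energy and the gas phase hold for every barrier here; the zero of both barriers is the reactant at its lowest located minimum; two barriers that lie 1.0 kcal/mol or less apart count as too close to call; one set of geometries, from B3LYP-D3(BJ)/def2-SVP, serves both levels. The 3,5-difluorophenyl member comes to a barrier of 22.7 kcal/mol at B3LYP-D3(BJ)/def2-SVP, the trifluoroacetyl member to one of 22.2 kcal/mol; the gap, 0.5 kcal/mol, is too close to call. At B3LYP-D3(BJ)/def2-TZVP one finds a barrier of 26.7 kcal/mol for the 3,5-difluorophenyl member and of 28.0 kcal/mol for the trifluoroacetyl member: the 3,5-difluorophenyl member has the lower one, by 1.3 kcal/mol. From B3LYP-D3(BJ)/def2-SVP to B3LYP-D3(BJ)/def2-TZVP the 3,5-difluorophenyl member's barrier moves by +4.0 kcal/mol and the trifluoroacetyl member's by +5.8 kcal/mol: the gap (the trifluoroacetyl member's barrier less the 3,5-difluorophenyl member's) goes from -0.5 kcal/mol to +1.3 kcal/mol and so moves by 1.8 kcal/mol. With 128 pairs of 92 reactions of this class counted, a gap moves by 0.2 kcal/mol in the median where a barrier moves by 4.9 kcal/mol (sizes alone), and by 0.6 kcal/mol or less in eight pairs of ten; among the 67 pairs with a called gap at B3LYP-D3(BJ)/def2-SVP the order is the same at B3LYP-D3(BJ)/def2-TZVP for 60, the other way round for none and too close to call for 7; this pair is one of those counted. As for a further pair of this class, carry the gap over from B3LYP-D3(BJ)/def2-SVP to B3LYP-D3(BJ)/def2-TZVP unchanged and allow 0.6 kcal/mol, which covers eight cases of ten; the barriers themselves move at least twice as far: 4.9 kcal/mol in the median against 0.2 kcal/mol; how true either level is lies outside these numbers. The gap of this pair moves by 1.8 kcal/mol, which lies beyond the 0.6 kcal/mol of eight in ten; and an order that cannot be called at B3LYP-D3(BJ)/def2-SVP is called at B3LYP-D3(BJ)/def2-TZVP: the lower barrier is the 3,5-difluorophenyl member's.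

How often such an estimate holds was counted on some computed cases of the class; for further cases it may hold less often.

B3LYP-D3(BJ)/def2-TZVP puts the barriers too low: on the same geometries ωB97M-V/def2-TZVP gives 38.5 kcal/mol for the 3,5-difluorophenyl member and 38.3 kcal/mol for the trifluoroacetyl member. By those values the two barriers are too close to rank.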